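The bonds to reckon with in `O=[C:9]1[CH2:8][CH2:5][C@@H:6]1c1ncco1>>O=[C:9]=[CH2:8].c1coc([CH:6]=[CH2:5])n1` are C8-C5 and C6-C9, which break, and C8-C9 and C5-C6, each of which rises to a double bond. The step drawn here, read from left to right, is a [2+2] cycloreversion of a cyclobutanone to a ketene and an alkene.

The starting material, `O=[C:9]1[CH2:8][CH2:5][C@@H:6]1c1ncco1`, is a single molecule built on a four-membered ring of carbon atoms. Going round that ring, C9 is the ketone carbon and carries the oxygen, C8 and C5 are methylene carbons, and C6 closes the ring back to C9. C6 bears one hydrogen and a heterocycle, and it is the one stereocentre in the molecule. The heterocycle is an oxazole, a five-membered ring of three carbons, one nitrogen and one oxygen, joined to C6 through the carbon that stands between its nitrogen and its oxygen. That is the only substituent on the four-membered ring: C8 and C5 bear hydrogens alone.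

The two bonds that break, C8-C5 and C6-C9, lie on opposite sides of the four-membered ring and share no atom, so the ring comes apart into two pieces of two carbons each. The oxazole ring is drawn the same on both sides of the arrow, and the ketone oxygen stays on C9.

One piece is the ketene `[CH2:8]=[C:9]=O`, in which C9 now bears a double bond to oxygen and a double bond to C8, and C8 has its two hydrogens. The other is the alkene `[CH2:5]=[CH:6]c1ncco1`, with a new double bond between C6, which still holds the oxazole and one hydrogen, and the methylene carbon C5. The stereocentre at C6 is gone.

Counted from the reactant at its lowest located minimum: electronic energies, gas phase, geometries from B3LYP-D3(BJ)/def2-SVP throughout. This step's barrier reads 50.2 kcal/mol at B3LYP/def2-SVP and 49.1 kcal/mol at B3LYP-D3(BJ)/def2-SVP, a move by -1.1 kcal/mol. That move has a median of -0.8 kcal/mol in its class (43 steps computed alike) and runs from -1.3 kcal/mol to -0.3 kcal/mol in eight of ten: this step lies inside that span. A next step of this class computed alike: its barrier at B3LYP/def2-SVP plus the class's median, give or take 0.5 kcal/mol, is what to expect at B3LYP-D3(BJ)/def2-SVP: it held in eight of ten or more of these steps. For this step the sum is 49.4 kcal/mol and the barrier at B3LYP-D3(BJ)/def2-SVP 49.1 kcal/mol: 0.3 kcal/mol apart, within the allowance; with nothing added the two barriers lie 1.1 kcal/mol apart; this step is itself among the 43 steps counted.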